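The forecaster's first thought, seeing `C[CH:8](O)[NH:1][CH:6](O)[CH2:5]C` next to `C/[C:8](O)=[NH+:1]\[CH-:6]O` and `C[CH3:5]`, was that H8 would have to be handed between two carbons that are both saturated in the reactant. Let us put that on the board and go slowly.

What we can read off the drawings ourselves is this. C8-H8 breaks, C6-C5 breaks, and C5-H8 forms, so the ethyl group leaves as ethane. The other product is drawn with a positive formal charge on N1 and a negative one on C6. The reacting atoms C8, N1, C6, C5 and H8 make a ring of five atoms at the saddle point.

Now the reasoning behind the guesses. The forecaster reasoned that C5 would be a poor acceptor for a hydride-like hydrogen. It reasoned that the nitrogen fragment would give up two bonds and would get back only a partial double bond and a carbanionic centre. The forecaster thought the hydroxyl group on C8 and the nitrogen lone pair would help H8 to leave, and it thought the hydroxyl group on C6 would steady the negative carbon somewhat. To the forecaster, a charge-separated product without any medium around it should cost a great deal of energy. The forecaster concluded that the barrier should be very high and that the transition state should be late. It expected the migrating hydrogen to sit closer to C5 than to C8.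

Then we turn to the calculation, geometry before energy. The saddle point shows lengths of 1.46 Å for C5-H8 and 2.72 Å for C6-C5 and 1.34 Å for C8-H8 at the transition state. So the guess that the migrating hydrogen would sit closer to C5 than to C8 does not hold. For the bonding we need a convention: by bond order is meant the Wiberg bond order in the IAO basis, by charge the IAO charge, at B3LYP-D3(BJ)/def2-SVP on the data set's geometries. With that in hand, the calculation gives C8-H8 with a bond order of 0.50 at the transition state and C5-H8 with a bond order of 0.44. For the carbon-carbon bond of the ring it gives C6-C5 with a bond order of 0.29. On the two breaking bonds: at the transition state, C6-C5 is further along than C8-H8. The bond beside them shows up as C6-N1 with a bond order of 1.32 at the transition state. On the ring as a whole: the three forming and breaking bonds have made 54% of their change in bond order on average. The calculation also puts a charge of -0.46 e on C5 and a charge of 0.13 e on H8.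

For the energies we fix our terms: the level is B3LYP-D3/TZVP in the gas phase and the energies are given in electronic energy, unless something else is named; a barrier is counted from the reactant as the data set optimised it on its own. Bond orders and charges are ours, at B3LYP-D3(BJ)/def2-SVP on the geometries of the RGD1 data set; the energies are that set's own, at B3LYP-D3/TZVP; the set assigned the saddle point to this reaction with a trained classifier, and it reports no path followed from it at a DFT level. The calculation gives an 86.5 kcal/mol barrier in electronic energy at B3LYP-D3/TZVP in the gas phase (above the reactant as the data set optimised it on its own). For the two sides it gives a 58.4 kcal/mol reaction energy in electronic energy at B3LYP-D3/TZVP in the gas phase (between the molecules of the two sides, each as the data set optimised it on its own). For the way back it gives a reverse barrier of 28.1 kcal/mol in electronic energy at B3LYP-D3/TZVP in the gas phase (above the separate products, each as the data set optimised it on its own).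

Now we go down the board item by item. On the height of the barrier: the blind forecast of 65.0 kcal/mol for the barrier in electronic energy at B3LYP-D3/TZVP in the gas phase (above the reactant as the data set optimised it on its own) came out 21.5 kcal/mol too low. On the position of the saddle point: the blind forecast that the transition state would be late does not hold: the transition state is central. On the forming bond to hydrogen: the blind forecast of 1.35 Å for C5-H8 at the transition state came out 0.11 Å too short, which counts as a hit. On the breaking bond to hydrogen: the forecast of 1.50 Å for C8-H8 came out 0.16 Å too long.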